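Let us begin with what stands on the board: `Cc1ccc([N:8]=[N+:7]=[N-:4])cc1.[CH:2]#[CH:1]>>Cc1ccc(-[n:8]2[n:7][n:4][cH:1][cH:2]2)cc1`. The azide chain is attached through N8 to a benzene ring, and that ring carries a methyl group at the position opposite. N7, in the middle of the chain, bears the formal plus charge, and N4, at the open end, bears the formal minus charge. On the other partner, C1 and C2 each carry one hydrogen and nothing else. As drawn, from left to right, this step is a 1,3-dipolar cycloaddition of an azide to an alkyne. Two new bonds must form, N8-C2 and N4-C1. The product as drawn holds a five-membered ring.

How high is the saddle point on the way there? And when one of us quotes "the barrier", which number is meant? How far apart do the candidates lie? We write them up one at a time. Here the level is ωB97M-V/def2-TZVP//B3LYP-D3(BJ)/def2-SVP in the gas phase, energies are told in electronic energy and a barrier is measured from the separated molecules, save where something else is named. On that footing the calculation finds a 19.5 kcal/mol barrier at ωB97M-V/def2-TZVP//B3LYP-D3(BJ)/def2-SVP in the gas phase, in electronic energy, above the separated molecules.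

Now we walk through the kinds of energy. Next on the board comes a 20.4 kcal/mol barrier at ωB97M-V/def2-TZVP//B3LYP-D3(BJ)/def2-SVP in the gas phase, in electronic energy with zero-point energy, above the separated molecules. The enthalpy of activation is the heat content of the saddle point minus that of the separated molecules at constant pressure, with the vibrational and thermal terms included. For this kind of energy we write down a 19.6 kcal/mol barrier at ωB97M-V/def2-TZVP//B3LYP-D3(BJ)/def2-SVP in the gas phase, in enthalpy, above the separated molecules. Turning to free energy, the calculation puts a 28.8 kcal/mol barrier at ωB97M-V/def2-TZVP//B3LYP-D3(BJ)/def2-SVP in the gas phase, in free energy (harmonic, 1 atm), above the separated molecules on the board. The treatment of the low modes is the next thing we change, and beside the previous entry we note a 29.9 kcal/mol barrier at ωB97M-V/def2-TZVP//B3LYP-D3(BJ)/def2-SVP in the gas phase, in free energy (low modes after Grimme, 1 atm), above the separated molecules. Then comes the standard state, with a 26.9 kcal/mol barrier at ωB97M-V/def2-TZVP//B3LYP-D3(BJ)/def2-SVP in the gas phase, in free energy (harmonic, 1 M), above the separated molecules for the harmonic treatment. The entry for the Grimme treatment is a 28.1 kcal/mol barrier at ωB97M-V/def2-TZVP//B3LYP-D3(BJ)/def2-SVP in the gas phase, in free energy (low modes after Grimme, 1 M), above the separated molecules.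

Now we keep the geometries and change the level. Side by side, the barrier in electronic energy above the separated molecules in the gas phase, always with the saddle point and the minima on both sides as optimised at B3LYP-D3(BJ)/def2-SVP, comes to 13.8 kcal/mol at B3LYP-D3(BJ)/def2-SVP, 16.9 kcal/mol at B3LYP-D3(BJ)/def2-TZVP, 17.4 kcal/mol at M06-2X/6-31G(d), 19.4 kcal/mol at ωB97X-D/6-311+G(d,p) and 19.5 kcal/mol at ωB97M-V/def2-TZVP. We can also read each one against the level of the geometry itself. For the larger basis on the same functional, in electronic energy in the gas phase, the change from B3LYP-D3(BJ)/def2-SVP to B3LYP-D3(BJ)/def2-TZVP//B3LYP-D3(BJ)/def2-SVP raises the barrier, counted from the separated molecules, by 3.1 kcal/mol. Moving to the next functional on our list, in electronic energy in the gas phase, the change from B3LYP-D3(BJ)/def2-SVP to M06-2X/6-31G(d)//B3LYP-D3(BJ)/def2-SVP raises the barrier, counted from the separated molecules, by 3.6 kcal/mol. Likewise, in electronic energy in the gas phase, the change from B3LYP-D3(BJ)/def2-SVP to ωB97X-D/6-311+G(d,p)//B3LYP-D3(BJ)/def2-SVP raises the barrier, counted from the separated molecules, by 5.6 kcal/mol.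

Where does the step lead? The step has a reaction energy of -70.1 kcal/mol at ωB97M-V/def2-TZVP//B3LYP-D3(BJ)/def2-SVP in the gas phase, in electronic energy, between the minima at the two ends of the path. The same step shows a reaction energy of -68.8 kcal/mol at B3LYP-D3(BJ)/def2-SVP in the gas phase, in electronic energy, between the minima at the two ends of the path.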